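`CCS/[CH:7]=[CH:8]/[CH:2]=[CH2:3].[CH2:4]=[CH2:6]>>CCS[C@@H:7]1[CH:8]=[CH:2][CH2:3][CH2:4][CH2:6]1`

`FC(F)(F)/[CH:7]=[CH:8]/[CH:2]=[CH2:3].[CH2:4]=[CH2:6]>>FC(F)(F)[C@H:7]1[CH:8]=[CH:2][CH2:3][CH2:4][CH2:6]1`

Each of the two reactions drawn here, read from left to right, is a Diels-Alder reaction.

The ethylthio member and the trifluoromethyl member share the same partner and the same carbon frame. Ethene, with its carbons labelled C4 and C6, adds across the two ends of a four-carbon diene, whose chain runs C7, C8, C2, C3. The diene has one double bond between C7 and C8, another between C2 and C3, and a single bond between C8 and C2. C3 is a methylene end. Two bonds form in each reaction: C3-C4 closes at one end of the diene and C7-C6 closes at the other. No bond breaks outright. In the same step, C3-C2 drops to a single bond, C8-C7 drops to a single bond, C4-C6 drops to a single bond, and C2-C8 rises to a double bond. One group is changed, and it stands on C7. The ethylthio member has an ethyl chain bound through sulfur there, and the trifluoromethyl member has a carbon bearing three fluorines. C7 gains a bond, which places the changed group directly on a reacting atom. Each product is a cyclohexene with its ring double bond between C8 and C2, and the group remains on C7, next to that double bond.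

Every barrier below is computed at B3LYP-D3(BJ)/def2-SVP in the gas phase; both members' barriers are counted from the separated molecules; both kinds of energy are asked on one set of geometries, optimised at B3LYP-D3(BJ)/def2-SVP, with the harmonic frequencies from there; two barriers that lie 1.0 kcal/mol or less apart count as too close to call; 298.15 K and 1 atm, ideal gas, are the conditions of the free energies; at the saddle point the two molecules move as one: of two molecules' translation and rotation only one molecule's is left, and the free energy counts that loss where the electronic energy does not.

In electronic energy, the ethylthio member has a barrier of 16.5 kcal/mol and the trifluoromethyl member one of 14.2 kcal/mol: the two lie 2.3 kcal/mol apart, and the trifluoromethyl member has the lower barrier.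

The ethylthio member's barrier stands at 30.9 kcal/mol and the trifluoromethyl member's at 28.1 kcal/mol in free energy; the gap is 2.8 kcal/mol, and the lower barrier is the trifluoromethyl member's.

With the change of the kind of energy the ethylthio member's barrier moves by +14.4 kcal/mol and the trifluoromethyl member's by +13.9 kcal/mol; taken as the trifluoromethyl member's barrier less the ethylthio member's, the gap is -2.3 kcal/mol in electronic energy and -2.8 kcal/mol in free energy, a move of 0.5 kcal/mol.

For the 3,505 pairs counted in this class, which 3,749 reactions make up, by size, the median move is 15.0 kcal/mol for a barrier and 0.3 kcal/mol for a gap, and eight gaps of ten move by 0.7 kcal/mol or less; among the 2,051 pairs with a called gap in electronic energy the order is the same in free energy for 1,832, the other way round for 1 and too close to call for 218; this pair is among those counted.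

When a further pair of the class is taken up, the estimate of the gap in free energy is the gap in electronic energy, to within 0.7 kcal/mol in eight cases of ten; the barriers themselves move at least twice as far: 15.0 kcal/mol in the median against 0.3 kcal/mol; the 0.7 kcal/mol comes from the spread of the gaps' moves and holds nothing of the error of the harmonic treatment.

This pair's own move of the gap, 0.5 kcal/mol, lies within the 0.7 kcal/mol of eight in ten; the trifluoromethyl member has the lower barrier in electronic energy and in free energy alike: the order holds.

How often such an estimate holds was counted on some computed cases of the class; for further cases it may hold less often.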